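The forecaster could see the two drawn molecules, the product, and which bonds change. It could not see any energy, any length or any bond order of the saddle point. To name the two molecules: partner A is `[O-:6][N+:1]#[C:7]Cl`, which bears N1, O6 and C7, and partner B is `[CH2:8]=[CH:2]COC(=O)C=C`, which bears C2 and C8.

What do the drawings alone say? In partner A the chlorine sits on C7, C7 is joined to N1, and N1 carries O6. In partner B the reacting double bond is C2-C8, where C8 is a methylene end and C2 bears the methylene group that leads to the ester oxygen. The other double bond of partner B, the one next to the carbonyl group, stays as it is. C7-C2 forms and O6-C8 forms, so a five-membered ring closes in the product `C=CC(=O)OC[C@H:2]1[CH2:8][O:6][N:1]=[C:7]1Cl`, with the chlorine still on C7.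

How did the forecaster reason toward the two lengths? The forecaster pictured a ring closure in which the carbon-carbon bond would run ahead of the carbon-oxygen bond. It reasoned that the oxygen end would lag, so the carbon-oxygen distance at the saddle point should be noticeably the longer of the two.

How did it reach a barrier? The forecaster thought that the chlorine would make the three-atom partner more electrophilic and should take a little off the barrier. It judged the reacting alkene to be unactivated, so a moderate barrier was expected. The forecaster reasoned that a count from the complex would leave some of the cost of bringing the partners together already paid, yet the free-energy barrier should still stand above the electronic one.

What look did it give the transition state? The forecaster assumed that the bond changes would still be far from complete and the partners only mildly perturbed, so the saddle point should be early, as would suit a distinctly exergonic ring formation.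

Now the geometry. The reacting atoms form a ring of five atoms at the saddle point, and the optimised structure has C7-C2 at 2.31 Å at the transition state. On this carbon-carbon distance, the forecast of 2.20 Å for C7-C2 came out 0.11 Å too short, which counts as a hit.

The other new contact is that of the oxygen with the methylene end. There the saddle point shows O6-C8 at 2.34 Å. The forecast of 2.50 Å for O6-C8 came out 0.16 Å too long.

How far have the bonds come? A word on the measures is needed here: the bond orders are of Wiberg's kind, in the IAO basis and the charges are IAO charges, at B3LYP-D3(BJ)/def2-SVP. By these measures, C7-C2 stands at 25% of its change in bond order at the transition state, and O6-C8 stands at 22% of its change in bond order. For the pair, the two forming bonds have made 24% of their change in bond order on average. As to where the saddle point lies on the path, the blind forecast that the transition state would be early holds: the transition state is early.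

How high is the climb? The convention comes before any energy: barriers are counted from the complex of the two partners; unless something else is named they are given in free energy (harmonic, 1 atm), in the gas phase, at ωB97X-D/def2-TZVP//B3LYP-D3(BJ)/def2-SVP. The calculation finds an 18.5 kcal/mol barrier in free energy (harmonic, 1 atm) above the complex of the two partners at ωB97X-D/def2-TZVP//B3LYP-D3(BJ)/def2-SVP in the gas phase. The blind forecast of 17.0 kcal/mol for the barrier in free energy (harmonic, 1 atm) above the complex of the two partners at ωB97X-D/def2-TZVP//B3LYP-D3(BJ)/def2-SVP in the gas phase came out 1.5 kcal/mol too low, which counts as a hit.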